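What can be read off the structures as drawn? The hydrogen member is `C/[CH:2]=[CH:6]\[C:8](=O)[OH:5]` and gives `C[CH:2]([OH:5])[CH:6]=[C:8]=O`; the amino member is `C/[CH:2]=[C:6](/N)[C:8](=O)[OH:5]` and gives `C[CH:2]([OH:5])[C:6](N)=[C:8]=O`. In each reactant C2 bears a methyl group and is doubly bonded to C6. C6 is bonded to the carboxyl carbon C8, and C8 carries the hydroxyl oxygen O5.

Which bonds must change? C2-O5 forms and C8-O5 breaks. C6-C2 drops to a single bond, and C8-C6 rises to a double bond. The four reacting atoms C2, C6, C8 and O5 make a ring of four at the transition state.

Where does the one change sit? It sits on C6, which bears a hydrogen in one member and an amino group in the other. C6 is bonded to both C2 and C8, the two carbons between which O5 changes place, and has no bond to O5 itself.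

What would one expect from the structures alone? The forecaster reasoned that an amino group on C6 would stabilise the reactant by conjugation with the double bond and, mistakenly, with the carboxyl group, which is only cross-conjugated with the nitrogen. It reasoned that the nitrogen lone pair would push electron density onto C2 and make it a poorer acceptor for O5. The same donation was mistakenly thought to tighten the hold of C8 on O5; in the reactant it reaches C2, not C8. The forecaster thought that the ketene product would gain nothing from the donor. The amino member was therefore expected to need the greater climb.

How are the energies counted? Throughout, barriers are counted from the reactant as the data set optimised it on its own; unless something else is named they are given in electronic energy, in the gas phase, at B3LYP-D3/TZVP. The energies are the RGD1 data set's own, at B3LYP-D3/TZVP; the set assigned each saddle point to its reaction with a trained classifier and reports no path followed from any of them at a DFT level; bond orders and charges are ours, at B3LYP-D3(BJ)/def2-SVP on the data set's geometries.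

What does the change do to the barrier? The calculation finds that the barrier in electronic energy at B3LYP-D3/TZVP in the gas phase (above the reactant as the data set optimised it on its own) of the amino member and that of the hydrogen member lie 0.8 kcal/mol apart, which counts as about the same. On the two barriers: the blind forecast that the hydrogen member would have the lower barrier does not hold: the barrier in electronic energy at B3LYP-D3/TZVP in the gas phase (above the reactant as the data set optimised it on its own) for the hydrogen member, 66.8 kcal/mol, and that for the amino member, 67.6 kcal/mol, are about the same.

What of the two oxygen bonds at each transition state? Here by bond order is meant the Wiberg bond order in the IAO basis, by charge the IAO charge, at B3LYP-D3(BJ)/def2-SVP on the data set's geometries. For the hydrogen member the calculation gives that C2-O5 at the transition state of the hydrogen member, 1.90 Å, is longer than C8-O5, 1.66 Å, and C2-O5 and C8-O5 are about equally far along at the transition state of the hydrogen member. For the amino member, C8-O5 at the transition state of the amino member, 1.66 Å, is shorter than C2-O5, 1.88 Å, and C2-O5 and C8-O5 are about equally far along at the transition state of the amino member. Set side by side, the two members are about the same in the C2-O5 distance, the C8-O5 distance, the charge on C2 and the charge on O5, all at the transition state, and the transition state is central in both members.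

What differs next to the amino group? C8 is a neighbour of C6, and by the calculation the charge on C8 at the transition state of the hydrogen member, 0.46 e, is more positive than that at the transition state of the amino member, 0.41 e.

What of the product side? By the calculation the reaction energy in electronic energy at B3LYP-D3/TZVP in the gas phase (between the molecules of the two sides, each as the data set optimised it on its own) for the amino member, 31.5 kcal/mol, is higher than that for the hydrogen member, 26.0 kcal/mol.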